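`CC(=O)[C@@:3]1([S@@:8](C)=[O:4])CCCC[CH2:5]1`

Ring carbon C3 carries an acetyl group and a methylsulfinyl group, and its ring neighbour C5 is a methylene carbon bearing H5: `CC(=O)[C@@:3]1([S@@:8](C)=[O:4])CCCC[CH2:5]1>>CC(=O)[C:3]1=[CH:5]CCCC1.C[S:8][OH:4]`. As drawn, from left to right, this step is a sulfoxide syn elimination. The reactant is built on a saturated ring of six carbons. C3 is a quaternary carbon: its four bonds run to the carbonyl carbon of the acetyl group, to the sulfur S8, to C5 and to the ring methylene on its other side. S8 bears a methyl group and the oxygen O4, and is drawn as a stereocentre. C5 bears two hydrogens, of which H5 is the one that moves. The four remaining ring carbons are methylene groups with their bonds unchanged as drawn. H5 passes from C5 to O4: H5-C5 breaks and H5-O4 forms. In the same step C3-S8 breaks, which detaches the sulfur, with its methyl group and O4, from the ring. C5-C3 rises to a double bond, and S8-O4 drops to a single bond. The acetyl group stays as drawn, and one molecule gives two. `CC(=O)[C:3]1=[CH:5]CCCC1` is a cyclohexene with the new double bond between C3 and C5, where C3 now bears the acetyl group and C5 one hydrogen; `C[S:8][OH:4]` is a sulfenic acid in which S8 bears the methyl group and O4, and O4 bears the former H5. Both barriers are electronic energies in the gas phase, counted from the reactant at its lowest located minimum, on geometries from B3LYP-D3(BJ)/def2-SVP. This step's barrier is 24.1 kcal/mol at B3LYP-D3(BJ)/def2-SVP and 37.6 kcal/mol at ωB97M-V/def2-TZVP: it moves by +13.5 kcal/mol. The 48 steps of its class computed alike show +12.1 kcal/mol in the median for that change, eight of ten between +10.3 kcal/mol and +13.9 kcal/mol: this step lies inside that span. For a next step of this class computed alike: add the class's median to the barrier at B3LYP-D3(BJ)/def2-SVP and allow for 1.8 kcal/mol: in eight of ten or more of these steps the sum lay that near the barrier at ωB97M-V/def2-TZVP. This step's own sum, 36.2 kcal/mol, misses its barrier at ωB97M-V/def2-TZVP by 1.4 kcal/mol: within the allowance; taken as it is, the barrier at B3LYP-D3(BJ)/def2-SVP misses that at ωB97M-V/def2-TZVP by 13.5 kcal/mol; this step is itself among the 48 steps counted.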